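Read from the labels of `C/[C:5]([OH:7])=[C:1](\C)[C:8](N)=O>>C[C:5]#[C:1]C.N[C:8](=O)[OH:7]`, C8-O7 forms, C8-C1 breaks and C5-O7 breaks. The steps of one class all share one pattern of changing bonds between the same elements; in this step a carbon-oxygen bond forms, a carbon-carbon bond breaks, a carbon-oxygen bond breaks and a carbon-carbon double bond becomes a triple bond; the members are steps that start from one molecule, taken from a public data set and computed anew. Membership goes by the changing bonds and by which of them share an atom, not by what else the molecule bears; the largest member has 10 non-hydrogen atoms. The reactant is a single open-chain molecule, a primary amide whose carbonyl carbon C8 is attached to a carbon-carbon double bond between C1 and C5. C5 bears a methyl group and the hydroxyl oxygen O7 with its hydrogen; C1 bears a methyl group and C8; C8 bears the amino group and the carbonyl oxygen. As drawn, the two methyl groups lie on one side of the double bond, so O7 and C8 stand cis to each other across C5-C1. O7 passes from C5 to C8 in the same step. At the saddle point the reacting atoms C1, C5, O7 and C8 form a ring of four atoms. Two molecules result: an alkyne whose triple-bonded carbons C5 and C1 each bear one methyl group, and carbamic acid, in which C8 now bears O7 as a hydroxyl group beside the amino group and the carbonyl oxygen. Barriers from the minimum at the reactant end of the path, in electronic energy, in the gas phase, on geometries optimised at B3LYP-D3(BJ)/def2-SVP. This step's barrier is 97.4 kcal/mol at B3LYP/def2-SVP and 98.0 kcal/mol at B3LYP-D3(BJ)/def2-SVP: it moves by +0.6 kcal/mol. That move has a median of +0.1 kcal/mol in its class (87 steps computed alike) and runs from -0.6 kcal/mol to +0.7 kcal/mol in eight of ten: this step lies inside that span. In the median the class hardly moves, by +0.1 kcal/mol: what matters is the allowance; what carries over to a next step computed alike is the barrier at B3LYP/def2-SVP plus the class's median, with an allowance of 0.7 kcal/mol, as an estimate of the barrier at B3LYP-D3(BJ)/def2-SVP: the sum lay that near in eight of ten or more of the steps counted. On this step itself the barrier at B3LYP/def2-SVP lies 0.6 kcal/mol from the one at B3LYP-D3(BJ)/def2-SVP; the median added brings it to 97.5 kcal/mol, 0.5 kcal/mol away: within the allowance. This step belongs to the 87 steps counted.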